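`CC(C)(C)[C:6]#[N+:1][N-:2]C.O=C[CH:9]=[CH2:4]`

Reading the groups off the drawing: a tert-butyl group on C6, a methyl group on N2, a formyl group on C9, and a bare methylene end at C4: `CC(C)(C)[C:6]#[N+:1][N-:2]C.O=C[CH:9]=[CH2:4]>>CC(C)(C)[C:6]1=[N:1][N:2](C)[CH2:4][C@@H:9]1C=O`. The step drawn here, read from left to right, is a 1,3-dipolar cycloaddition of a nitrile imine to an alkene. On the left stands the nitrile imine `C[N-:2][N+:1]#[C:6]C(C)(C)C`, a chain of C6, N1 and N2, drawn with a triple bond C6-N1, a formal plus charge on N1 and a formal minus charge on N2. C6 has no hydrogen, and neither does N2. Beside it stands the alkene `[CH2:4]=[CH:9]C=O`, with a double bond C9-C4; C9 bears one hydrogen and the formyl group, and C4 bears two hydrogens. On the right stands one neutral molecule, `C[N:2]1[CH2:4][C@H:9](C=O)[C:6](C(C)(C)C)=[N:1]1`, with a five-membered ring that runs C6, N1, N2, C4, C9. Two bonds form: C6-C9 and N2-C4. No bond breaks. C6-N1 drops to a double bond, C9-C4 drops to a single bond, and the formal charges on N1 and N2 are gone. C9 is a stereocentre in the product, drawn as one configuration, with its hydrogen, the formyl group, C4 and C6 around it. All energies are electronic energies in the gas phase; only the level of the energy changes: the geometries are those of B3LYP-D3(BJ)/def2-SVP; reaction energies are differences between the separate, relaxed molecules of the two sides. At B3LYP-D3(BJ)/def2-SVP this step's reaction energy is -62.5 kcal/mol; at B3LYP-D3(BJ)/def2-TZVP it is -54.6 kcal/mol; that is a shift of +7.9 kcal/mol. Among the 323 steps counted for this class, the median shift is +6.8 kcal/mol, with eight of ten between +5.8 kcal/mol and +9.1 kcal/mol; this step is among those counted and lies inside that span. For a further step in this class, the reaction energy at B3LYP-D3(BJ)/def2-TZVP is estimated as the one at B3LYP-D3(BJ)/def2-SVP plus 6.8 kcal/mol; the margin is 2.3 kcal/mol, as far as that span reaches from the median; that margin is on the change of level alone. For this step the rule yields -62.5 kcal/mol plus 6.8 kcal/mol, that is -55.7 kcal/mol; at B3LYP-D3(BJ)/def2-TZVP the calculation gives -54.6 kcal/mol; 1.1 kcal/mol apart, inside the margin. This step's reaction energy is better taken from ωB97M-V/def2-TZVP, which on the same geometries gives -67.6 kcal/mol.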